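`[H]/N=C(/NC[CH3:5])[C:6]#[N:7]`

Let us start at the whiteboard with the bonds that have to be made and broken. C5-C6 forms, N7-H5 forms, and C5-H5 breaks. The triple bond C6-N7 of the cyano group is drawn as a double bond in the product. The starting material is `[H]/N=C(/NC[CH3:5])[C:6]#[N:7]`, and what we want to reach is `[H]/N=C1/NC[CH2:5]/[C:6]1=[N:7]\[H]`.

We read the structures as drawn. C5 is the terminal carbon of the ethyl group on the amine nitrogen, and H5 is one of its hydrogens. C6 is the cyano carbon, bound to the amidine carbon, and N7 is the cyano nitrogen. When C5 is joined to C6, a ring of five atoms closes: C5, the neighbouring methylene carbon, the amine nitrogen, the amidine carbon and C6. H5 ends up on N7, outside that ring, as part of a new imine group. The reacting atoms themselves, C5, H5, N7 and C6, make up a ring of four atoms at the transition state.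

So we have a few questions on the board. Where does the transition state lie on the path? How far have the three bonds come when we get there? How high is the climb?

We need conventions for what comes next. For the energies, the level is B3LYP-D3(BJ)/def2-SVP in the gas phase and the energies are given in electronic energy, unless something else is named; a barrier is counted from the minimum at the reactant end of the path. For the bonds, the bond orders are of Wiberg's kind, in the IAO basis and the charges are IAO charges.

Now we walk the path from the reactant end, and we keep our eyes on the four reacting atoms. What are the distances from C5 to C6 and from H5 to N7 near the start of the stretch, and what does the energy read there? The calculation gives a point for this: 5% into the stretch of the path in which the bonds change, the electronic energy at B3LYP-D3(BJ)/def2-SVP in the gas phase stands at 34.4 kcal/mol above the minimum at the reactant end of the path; C5-C6 is 2.27 Å long (bond order 0.04), N7-H5 is 1.97 Å long (0.00), C5-H5 is 1.06 Å long (0.84).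

Next we ask for the top of the path. By the calculation, the transition state lies at 55% of the stretch of the path in which the bonds change. We look at the same three bonds at that place: 55% into the stretch of the path in which the bonds change, the electronic energy at B3LYP-D3(BJ)/def2-SVP in the gas phase stands at 89.0 kcal/mol above the minimum at the reactant end of the path; C5-C6 is 2.02 Å long (bond order 0.37), N7-H5 is 1.38 Å long (0.25), C5-H5 is 1.59 Å long (0.17).

Which of the three changes has come furthest at that point? For the carbon-carbon contact the calculation says that at the transition state, C5-C6 is less advanced than C5-H5. For the hydrogen's new partner it says that at the transition state, N7-H5 is less advanced than C5-H5. As for the transition state as a whole, judged by how far the bond changes have come, the transition state is central.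

Does the path show any break in its course? According to the calculation, along the path the bonds change in one stage.

The height of the climb comes out as a barrier of 89.0 kcal/mol in electronic energy above the minimum at the reactant end of the path at B3LYP-D3(BJ)/def2-SVP in the gas phase. On the same geometries, the second method gives a barrier of 91.6 kcal/mol in electronic energy above the minimum at the reactant end of the path at ωB97M-V/def2-TZVP//B3LYP-D3(BJ)/def2-SVP in the gas phase.

Beyond the top, we look at where H5 now sits between C5 and N7, and at how the ring bond stands: 74% into the stretch of the path in which the bonds change, the electronic energy at B3LYP-D3(BJ)/def2-SVP in the gas phase stands at 62.2 kcal/mol above the minimum at the reactant end of the path; C5-C6 is 1.98 Å long (bond order 0.74), N7-H5 is 1.10 Å long (0.72), C5-H5 is 1.99 Å long (0.01).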